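How high is the barrier when a hydrogen moves along this chain, `Cl/[C:6](=[CH:2]/[C:9](c1ccccc1)=[CH2:3])[CH3:8]>>Cl[C:6](/[CH:2]=[C:9](/c1ccccc1)[CH3:3])=[CH2:8]`, and how far does that number differ from level to level?

Start with the bonds that have to change. H8-C8 breaks and H8-C3 forms, so the hydrogen leaves the methyl carbon C8 and arrives at the methylene end C3. Between those two carbons runs the chain C8, C6, C2, C9, C3, and its bonds have to shift as well: C8-C6 rises to a double bond, C6-C2 drops to a single bond, C2-C9 rises to a double bond and C9-C3 drops to a single bond. The chlorine stays on C6 and the phenyl ring stays on C9.

The step drawn here, read from left to right, is a [1,5]-sigmatropic hydrogen shift.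

The saddle point and the minima on both sides were optimised at B3LYP-D3(BJ)/def2-SVP. Every other level here is a single point on those geometries. How high does the barrier stand at each level? What separates reactant and product in energy? And how far does each level stand from the geometry's own?

For the energies, unless something else is named, barriers are counted from the reactant at its lowest located minimum and given in electronic energy, in the gas phase, at B3LYP-D3(BJ)/def2-SVP. The calculation arrives at a barrier that comes to 33.2 kcal/mol above the reactant at its lowest located minimum, in electronic energy at B3LYP-D3(BJ)/def2-SVP in the gas phase. Next comes a barrier that comes to 32.5 kcal/mol above the reactant at its lowest located minimum, in electronic energy at B3LYP/def2-SVP//B3LYP-D3(BJ)/def2-SVP in the gas phase. Swapping the basis set brings a barrier that comes to 34.5 kcal/mol above the reactant at its lowest located minimum, in electronic energy at B3LYP-D3(BJ)/6-31G(d)//B3LYP-D3(BJ)/def2-SVP in the gas phase. The second functional in the series gives a barrier that comes to 37.3 kcal/mol above the reactant at its lowest located minimum, in electronic energy at M06-2X/6-311+G(d,p)//B3LYP-D3(BJ)/def2-SVP in the gas phase. Its companion with the other basis set has a barrier that comes to 37.3 kcal/mol above the reactant at its lowest located minimum, in electronic energy at M06-2X/def2-TZVP//B3LYP-D3(BJ)/def2-SVP in the gas phase. The third functional gives a barrier that comes to 32.3 kcal/mol above the reactant at its lowest located minimum, in electronic energy at PBE0-D3(BJ)/def2-TZVP//B3LYP-D3(BJ)/def2-SVP in the gas phase.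

Now the reaction energies, with the levels in the same order. The series opens with a 1.2 kcal/mol reaction energy between the reactant and the product, each at its lowest located minimum, in electronic energy at B3LYP-D3(BJ)/def2-SVP in the gas phase. Next comes a 0.1 kcal/mol reaction energy between the reactant and the product, each at its lowest located minimum, in electronic energy at B3LYP/def2-SVP//B3LYP-D3(BJ)/def2-SVP in the gas phase. The basis set swap brings a 1.2 kcal/mol reaction energy between the reactant and the product, each at its lowest located minimum, in electronic energy at B3LYP-D3(BJ)/6-31G(d)//B3LYP-D3(BJ)/def2-SVP in the gas phase. The second functional gives a 1.4 kcal/mol reaction energy between the reactant and the product, each at its lowest located minimum, in electronic energy at M06-2X/6-311+G(d,p)//B3LYP-D3(BJ)/def2-SVP in the gas phase. Its companion has a 1.0 kcal/mol reaction energy between the reactant and the product, each at its lowest located minimum, in electronic energy at M06-2X/def2-TZVP//B3LYP-D3(BJ)/def2-SVP in the gas phase. The third functional gives a 1.1 kcal/mol reaction energy between the reactant and the product, each at its lowest located minimum, in electronic energy at PBE0-D3(BJ)/def2-TZVP//B3LYP-D3(BJ)/def2-SVP in the gas phase.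

What remains is the distance of each level from the geometry's own, again in the same order. To begin, set against B3LYP-D3(BJ)/def2-SVP, B3LYP/def2-SVP//B3LYP-D3(BJ)/def2-SVP moves the barrier, counted from the reactant at its lowest located minimum, by 0.7 kcal/mol: the two values count as about the same; both barriers are in electronic energy in the gas phase. Next, set against B3LYP-D3(BJ)/def2-SVP, B3LYP-D3(BJ)/6-31G(d)//B3LYP-D3(BJ)/def2-SVP raises the barrier, counted from the reactant at its lowest located minimum, by 1.3 kcal/mol; both barriers are in electronic energy in the gas phase. For the second functional, set against B3LYP-D3(BJ)/def2-SVP, M06-2X/6-311+G(d,p)//B3LYP-D3(BJ)/def2-SVP raises the barrier, counted from the reactant at its lowest located minimum, by 4.1 kcal/mol; both barriers are in electronic energy in the gas phase. Then, set against B3LYP-D3(BJ)/def2-SVP, M06-2X/def2-TZVP//B3LYP-D3(BJ)/def2-SVP raises the barrier, counted from the reactant at its lowest located minimum, by 4.1 kcal/mol; both barriers are in electronic energy in the gas phase. Finally, set against B3LYP-D3(BJ)/def2-SVP, PBE0-D3(BJ)/def2-TZVP//B3LYP-D3(BJ)/def2-SVP moves the barrier, counted from the reactant at its lowest located minimum, by 0.9 kcal/mol: the two values count as about the same; both barriers are in electronic energy in the gas phase.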